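The ring in which the bonds change has six reacting atoms at the saddle point, in this step: `[CH2:7]=[CH2:5].C[CH2:8][CH2:2]N>>[CH3:5][CH3:7].C/[CH:8]=[CH:2]/N`. What changes in this step is this: two carbon-hydrogen bonds form, two carbon-hydrogen bonds break, a carbon-carbon single bond becomes a double bond and a carbon-carbon double bond becomes a single bond; the class of this step holds steps that start from two molecules, taken from a public data set and computed anew, that share one pattern of such changes with it. Of a structure only the changing bonds, and which of them have an atom in common, decide on membership; 10 non-hydrogen atoms is the largest member's size.

Note to self, reading the drawing atom by atom. One partner is ethene, `[CH2:7]=[CH2:5]`: C5 and C7 are joined by a double bond, and each bears two hydrogens. The other is propylamine, `C[CH2:8][CH2:2]N`, a saturated chain of three carbons with an amino group at one end. C2 is the methylene carbon that carries the amino group, and H2 sits on it. C8 is the methylene carbon next to it, carrying the methyl group that ends the chain, and H8 sits on that one. Round the ring at the saddle point the atoms run C2, H2, C5, C7, H8, C8. C2-H2 breaks and C5-H2 forms, so H2 passes from C2 to C5. C8-H8 breaks and C7-H8 forms, so H8 passes from C8 to C7. C2-C8 rises to a double bond, and C5-C7 drops to a single bond. New on the one side is ethane, `CC`, with three hydrogens on each of its carbons. New on the other is an enamine, `C/[CH:8]=[CH:2]/N`: C2 now bears the amino group and one hydrogen, C8 the methyl group and one hydrogen, and those two groups lie on opposite sides of the double bond as drawn.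

Both barriers count from the separated molecules, at B3LYP-D3(BJ)/def2-SVP, with geometries and harmonic frequencies of that level, as ideal gases at 298.15 K and 1 atm each; in this class two molecules meet at the saddle point. To reach a free energy of activation the electronic barrier is corrected for zero-point energy, for thermal enthalpy and, through minus the temperature times its change, for entropy. This step has an electronic barrier of 39.3 kcal/mol; in free energy it stands at 46.2 kcal/mol: a correction of +6.9 kcal/mol. +11.4 kcal/mol is the entropy term by itself: where two molecules moved and turned freely, one unit does so at the saddle point, and the rest has become vibration. Over 74 counted steps of the class: a median correction of +8.1 kcal/mol, +7.2 kcal/mol to +9.0 kcal/mol for four in five; this step's correction lies under that range. An estimate for a further step of the class: its electronic barrier and 8.1 kcal/mol on top, give or take 0.9 kcal/mol; at least four counted steps in five bear that out. 39.3 kcal/mol plus 8.1 kcal/mol makes 47.4 kcal/mol; computed: 46.2 kcal/mol; the gap, 1.2 kcal/mol, lies outside the margin. This step's electronic barrier is better taken from ωB97M-V/def2-TZVP, which on the same geometries gives 48.5 kcal/mol.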